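The bonds to be made and broken in this step are read off the labelled reaction `CC(=O)[C:4]1=[CH:7][C@@H:3]2CC[C@H:5]1[C:1]2=[O:6]>>CC(=O)[C:4]1=[CH:5]CC[CH:3]=[CH:7]1.[C-:1]#[O+:6]`. As drawn, from left to right, this step is a cheletropic loss of carbon monoxide from a cyclic ketone to a diene. C3-C1 and C5-C1 are the two bonds that break, and both end at C1, the carbonyl carbon of the ketone. No bond forms as drawn: every other change is a change of order between atoms that are already bonded. C3-C7 rises to a double bond, C4-C5 rises to a double bond, and C7-C4 drops to a single bond. C1-O6 is drawn as a double bond in the ketone and as a triple bond in carbon monoxide, `[C-:1]#[O+:6]`, with a formal negative charge on C1 and a formal positive charge on O6.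

The reactant is a bicyclic ketone. C3 and C5 are its two bridgehead carbons, each bearing one hydrogen, and three bridges join them: C1 alone, with O6 on it; the alkene pair C7 and C4; and two methylene carbons. Each bridgehead is therefore bonded to C1, to a methylene carbon and to one alkene carbon: C3 to C7, and C5 to C4. Two five-membered rings share C1, and a six-membered ring runs through C3, C7, C4, C5 and the two methylene carbons. C3 and C5 are stereocentres in the reactant, and the product has none.

The skeleton carries one substituent, an acetyl group on C4, whose own carbonyl bears no label and appears unchanged in the product. C7 bears a hydrogen. The two breaking bonds are thus inequivalent as drawn: C5-C1 stands next to the acetyl-bearing carbon C4, whereas C3-C1 stands next to C7. The product `CC(=O)[C:4]1=[CH:5]CC[CH:3]=[CH:7]1` keeps the six-membered ring. Its double bonds are C3-C7 and C4-C5, linked through C7-C4, so the acetyl group sits on an inner carbon of the diene, while C3 and C5, the two carbons that part from C1, are the diene's termini.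

A bond's progress is the share made of its change in Wiberg bond order from end to end of the path; the energies, electronic, in the gas phase, at B3LYP-D3(BJ)/def2-SVP, count from the minimum at the reactant end of the path. The barrier comes to 32.7 kcal/mol, the reaction energy to +7.6 kcal/mol. The saddle point in numbers: C3-C1 2.27 Å (bond order 0.30) and C5-C1 2.00 Å (bond order 0.45). 59%: so far, on the mean, the two breaking bonds have come at the saddle point; over 333 steps of the class, computed alike, the median is 58%, and the middle eight tenths run from 56% to 60%: this step lies at the upper edge of that span, within a point of its end. Halved at the median of their reaction energies, +28.4 kcal/mol, these steps show a median of 57% at the saddle points of the less uphill half and of 58% in the other half: within a point of each other: in this class the two halves do not part; this step is of the less uphill half. Three classes, computed alike and ordered by their median reaction energies, each with that median and, behind it, the median of how far the bonds have come at its saddle points: 45 steps of the kind an addition of a singlet carbene to an alkyne (a cyclopropene forms): -66.8 kcal/mol, 26%; 45 steps of the kind a 1,3-dipolar cycloaddition of an azimine to an alkene: -26.9 kcal/mol, 39%; this step's own class, 333 steps: +28.4 kcal/mol, 58%. In this step's class the bonds have come within 2 points of the class's median in eight of ten or more of the steps: so much to allow for on a next step of the class.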